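How high is the barrier to closing this ring? I write the step down and work from the drawing.

`c1(Nc2ccc3c(c2)ccc(o3)=O)nc(OC[CH:1]=[CH2:2])[c:8]c([nH]1)=O>>O=c1[c:8]2[C@H:1]([CH2:2])COc2nc([nH]1)Nc1ccc2oc(ccc2c1)=O`

I start on the left. C8 is a ring carbon with an open valence and no hydrogen. On one side of C8 sits the carbonyl carbon. On the other side sits the carbon that bears the allyloxy oxygen. That oxygen is joined to a methylene group, and the methylene group is joined to C1. C2 is the terminal carbon, double-bonded to C1. The ring carbon between the two ring nitrogens carries an amino link to a fused bicyclic lactone. Neither reacting atom bears that group.

As drawn, the step is an attack of an aryl radical on an allyl group that closes a five-membered ring.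

Now I commit to the bond changes. C1-C8 forms. C2-C1 becomes a single bond. No bond breaks as drawn. In the product, C2 is a radical carbon attached to the new ring at C1.

Two questions come next. How far apart are C1 and C8 at the saddle point? And how does C2-C1 look there?

I find C1-C8 measuring 2.40 Å in the transition state, beside C2-C1 measuring 1.34 Å at the transition state. For comparison, I take C2-C1 at 1.32 Å at the reactant end of the path and C2-C1 at 1.48 Å at the end of the path. The new bond itself appears as C1-C8 at 1.51 Å at the path's end.

Now I turn to the energy. The energies and structures come from the neural network potential OrbMol v2. For the energies, counting starts at the minimum on the reactant side, with gas-phase free energy (298 K and 1 atm, low modes after Grimme).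

For this ring closure the calculation finds a barrier of 2.0 kcal/mol. Where does the step land? I get a reaction energy of -37.4 kcal/mol from one end of the path to the other. The path was followed from a single initial conformer. The potential imitates ωB97M-V/def2-TZVPD.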